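What sits on the reacting atoms in `C[Si](C)(C)[CH:9]=[N+:1]=[N-:3].C/[CH:2]=[CH:8]\C=O>>C[Si](C)(C)[C@H:9]1[N:1]=[N:3][C@H:8](C=O)[C@@H:2]1C`? C9 carries a trimethylsilyl group and one hydrogen, and it is bonded to N1, with N3 at the end of the chain. C2 carries a methyl group. C8, its neighbour, carries the formyl group. As drawn, from left to right, this step is a 1,3-dipolar cycloaddition of a diazo compound to an alkene. Two bonds form, C9-C2 and N3-C8, and they close a five-membered ring; C9-N1 drops to a single bond, and so does C2-C8.

What can be worked out from the structures alone? The forecaster reasoned that C9 would be the nucleophilic end of the dipole and that C2 would be the electrophilic end of the double bond. It reasoned that the aldehyde would lower the barrier relative to an unactivated alkene. The forecaster judged that the net effect of the trimethylsilyl group would be small. The methyl group on C2 should raise the barrier. Trading pi bonds for new single bonds should release much energy. The forecaster reasoned that three ring substituents and the lost conjugation of the aldehyde would take part of that back.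

Before any number can mean anything, what exactly is being counted? The setting, unless another is named: electronic energy, ωB97M-V/def2-TZVP//B3LYP-D3(BJ)/def2-SVP, the gas phase, with a barrier measured from the separated molecules. How high, then, is the saddle point? The calculation gives a barrier that comes to 12.0 kcal/mol in electronic energy above the separated molecules at ωB97M-V/def2-TZVP//B3LYP-D3(BJ)/def2-SVP in the gas phase. The blind forecast of 14.0 kcal/mol for the barrier in electronic energy above the separated molecules at ωB97M-V/def2-TZVP//B3LYP-D3(BJ)/def2-SVP in the gas phase lies 2.0 kcal/mol over the calculated value and counts as a hit.

But molecules vibrate and have a temperature, so what does that do to this figure? The first correction shows a barrier that comes to 13.6 kcal/mol in electronic energy with zero-point energy above the separated molecules at ωB97M-V/def2-TZVP//B3LYP-D3(BJ)/def2-SVP in the gas phase. The next one brings a barrier that comes to 12.8 kcal/mol in enthalpy above the separated molecules at ωB97M-V/def2-TZVP//B3LYP-D3(BJ)/def2-SVP in the gas phase. The next quantity is the one that enters a rate expression: the cost of reaching the saddle point at a given temperature and standard state. For this saddle point the computed figure is a barrier that comes to 27.2 kcal/mol in free energy (harmonic, 1 atm) above the separated molecules at ωB97M-V/def2-TZVP//B3LYP-D3(BJ)/def2-SVP in the gas phase. How much hangs on the treatment of low modes? Here the calculation has a barrier that comes to 27.7 kcal/mol in free energy (low modes after Grimme, 1 atm) above the separated molecules at ωB97M-V/def2-TZVP//B3LYP-D3(BJ)/def2-SVP in the gas phase. And how much hangs on the standard state? The harmonic case shows a barrier that comes to 25.3 kcal/mol in free energy (harmonic, 1 M) above the separated molecules at ωB97M-V/def2-TZVP//B3LYP-D3(BJ)/def2-SVP in the gas phase. Both choices made at once leave a barrier that comes to 25.8 kcal/mol in free energy (low modes after Grimme, 1 M) above the separated molecules at ωB97M-V/def2-TZVP//B3LYP-D3(BJ)/def2-SVP in the gas phase.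

Where does the step lead? The geometry level alone shows a reaction energy that comes to -16.6 kcal/mol in electronic energy between the minima at the two ends of the path at B3LYP-D3(BJ)/def2-SVP in the gas phase. The path has a reaction energy that comes to -24.9 kcal/mol in electronic energy between the minima at the two ends of the path at ωB97M-V/def2-TZVP//B3LYP-D3(BJ)/def2-SVP in the gas phase. The ring closure comes with a reaction energy that comes to -29.6 kcal/mol in electronic energy between the separate, relaxed molecules of the two sides at ωB97M-V/def2-TZVP//B3LYP-D3(BJ)/def2-SVP in the gas phase. The blind forecast of -32.0 kcal/mol for the reaction energy in electronic energy between the separate, relaxed molecules of the two sides at ωB97M-V/def2-TZVP//B3LYP-D3(BJ)/def2-SVP in the gas phase lies 2.4 kcal/mol under the calculated value.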